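The forecaster could see the structures, the bonds that change, the level and the medium, and it could see no number of the calculation. The reaction as drawn is `C/[CH:2]=[CH:1]\[C@@H:3](N)[OH:8]>>C[C@@H:2]([OH:8])/[CH:1]=[CH:3]/N`. C3 carries the amino group and O8, C2 carries the methyl group, and C1 stands between them. C2-O8 forms and C3-O8 breaks, while C1-C2 drops to a single bond and C3-C1 rises to a double bond. O8 thus moves from one end of the three-carbon unit to the other, and no other bond is made or broken.

How high should the barrier be? The forecaster reasoned that O8 would have to span both ends of the unit. It pictured the bridged arrangement as a hydroxide sitting over an allyl cation. It expected the lone pair of the amino group to share the positive charge growing at C3 as C3-O8 lengthened. The methyl group should likewise help C2 carry positive charge as O8 approached. These pushes should lower the barrier below what a bare allyl system would need. The forecaster argued that the separated charges would still cost energy with nothing around them to help.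

Where should O8 stand at the saddle point? The forecaster reasoned that the amino-bearing C3 would carry charge better than the methyl-bearing C2. It expected C3-O8 to end up somewhat longer than C2-O8 and O8 to lean toward C2. The forecaster concluded that the exchange of the two bonds would stand near its middle, with a central transition state.

How high is the climb? Barriers are counted from the minimum at the reactant end of the path; unless something else is named they are given in electronic energy, in the gas phase, at ωB97M-V/def2-TZVP//B3LYP-D3(BJ)/def2-SVP. The overall shift comes with a -1.8 kcal/mol reaction energy in electronic energy between the minima at the two ends of the path at ωB97M-V/def2-TZVP//B3LYP-D3(BJ)/def2-SVP in the gas phase. For the climb itself, keeping the structures of the saddle point and of the minima on both sides as B3LYP-D3(BJ)/def2-SVP gave them, the barrier in electronic energy above the minimum at the reactant end of the path in the gas phase is 56.9 kcal/mol at B3LYP-D3(BJ)/def2-SVP, 60.5 kcal/mol at M06-2X/def2-TZVP and 56.8 kcal/mol at ωB97M-V/def2-TZVP. The blind forecast of 37.0 kcal/mol for the barrier in electronic energy above the minimum at the reactant end of the path at ωB97M-V/def2-TZVP//B3LYP-D3(BJ)/def2-SVP in the gas phase came out 19.8 kcal/mol too low.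

Where does O8 stand? Take the bond that breaks. It opens the path with a C3-O8 distance of 1.43 Å at the reactant end of the path. Next comes a C3-O8 distance of 2.24 Å at the transition state. The forecast of 2.14 Å for C3-O8 came out 0.10 Å too short, which counts as a hit. On the forming side, the optimised structure has a C2-O8 distance of 2.21 Å. The forecast of 2.03 Å for C2-O8 came out 0.18 Å too short. The same bond ends the path with a C2-O8 distance of 1.42 Å at the product end of the path. Set side by side, C2-O8 at the transition state, 2.21 Å, and C3-O8, 2.24 Å, are about the same.

What motion carries O8 across? The saddle point has a single imaginary frequency of 489i cm-1. C2-O8 makes up 69% of the stretching of the two forming and breaking bonds in the imaginary mode, and C3-O8 makes up 31% of the stretching of the two forming and breaking bonds in the imaginary mode.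

What happens to the electrons on the atoms involved? Charges are IAO charges and bond orders are Wiberg bond orders in the IAO basis, at B3LYP-D3(BJ)/def2-SVP. O8 opens with a charge of -0.55 e on O8 at the reactant end of the path, and the same atom then carries a charge of -0.79 e on O8 at the transition state. C3 opens with a charge of 0.19 e on C3 at the reactant end of the path, and then carries a charge of 0.13 e on C3 at the transition state. By these charges, the forecaster's expectation that positive charge would grow at C3 does not hold. C2 opens with a charge of -0.11 e on C2 at the reactant end of the path, and then carries a charge of 0.05 e on C2 at the transition state.

How far have the bonds come at the top of the climb? The calculation has C2-O8 with a bond order of 0.32, alongside C3-O8 with a bond order of 0.29. In the carbon chain it has C1-C2 with a bond order of 1.53, alongside C3-C1 with a bond order of 1.31. C2-O8 stands at 33% of its change in bond order, and C3-O8 stands at 69% of its change in bond order. At the transition state, C2-O8 is less advanced than C3-O8, with a synchronicity of 0.64 at the transition state. The two forming and breaking bonds have made 51% of their change in bond order on average at the transition state. The blind forecast that the transition state would be central holds: this is a central transition state.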